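Read the groups off the drawing first: `C/[CH:3]=[CH:7]/[CH:5]=[CH:2]/C=O.FC(F)(F)[CH:1]=[O:9]>>C[C@@H:3]1[CH:7]=[CH:5][C@H:2](C=O)[O:9][C@H:1]1C(F)(F)F`. The step drawn here, read from left to right, is a hetero-Diels-Alder reaction of a diene with a heterodienophile. The left side holds two molecules. The first is an open chain of six carbons, with its double bonds at C3-C7 and C5-C2 and a single bond, C7-C5, between them. C3, at one end of that unit, carries a methyl group and one hydrogen. C2, at the other end, carries an aldehyde group and one hydrogen. The second molecule is trifluoroacetaldehyde: C1 is double-bonded to O9 and carries a trifluoromethyl group and one hydrogen. The right side holds one molecule, a six-membered ring of five carbons and one oxygen. Its atoms run O9, C1, C3, C7, C5, C2 and back to O9. Two new bonds join the molecules: C3-C1 forms between carbon and carbon, and C2-O9 forms between carbon and oxygen. C3-C7, C5-C2 and C1-O9 each drop to a single bond. C7-C5 rises to a double bond, the one double bond of the ring. C3, C2 and C1 each end up with four different groups, and the product is drawn with a set configuration at all three. The comparison is of electronic energies in the gas phase; a reaction energy is the difference between the separate, relaxed molecules of the two sides; the geometries come from B3LYP-D3(BJ)/def2-SVP and stay the same at both levels. For this step the calculation gives a reaction energy of -26.1 kcal/mol at B3LYP-D3(BJ)/def2-SVP and of -17.4 kcal/mol at B3LYP-D3(BJ)/def2-TZVP: a shift of +8.7 kcal/mol. Among the 648 steps counted for this class, shifts run from +4.2 kcal/mol to +7.8 kcal/mol in eight cases of ten, with a median of +6.6 kcal/mol; among those counted, this step lies over that span. For a further step of this class, add 6.6 kcal/mol to the value at B3LYP-D3(BJ)/def2-SVP, and the result estimates its reaction energy at B3LYP-D3(BJ)/def2-TZVP, allowing 2.4 kcal/mol (how far the span above reaches from its median); what the margin covers is the shift's spread among the counted steps, not the error of either level. Worked on this step, -26.1 kcal/mol plus 6.6 kcal/mol makes -19.5 kcal/mol; at B3LYP-D3(BJ)/def2-TZVP the calculation gives -17.4 kcal/mol; 2.1 kcal/mol apart, inside the margin; a step beyond the span's end nearer the median can still lie inside the margin, which is the span's longer side. For steps much like this one the more reliable ωB97M-V/def2-TZVP puts the reaction energy about 10 kcal/mol lower than B3LYP-D3(BJ)/def2-TZVP does, which would make it about -27 kcal/mol for this step.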